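On seeing `c1(cn(nn1)[CH2:8]c1cc(=O)c(co1)O)COc1cc(F)ccc1.[O:6][N:1]1C(=O)c2c(C1=O)cccc2>>n1([CH:8]c2cc(c(co2)O)=O)nnc(c1)COc1cc(ccc1)F.[N:1]1([OH:6])C(c2c(cccc2)C1=O)=O`, the forecaster thought of C8 as an unusually good donor site. The forecaster saw the drawings, the bonds that change, the method and the questions, but no number. This is a hydrogen atom transfer to the phthalimide N-oxyl radical.

What would the radical at C8 gain from its surroundings? The forecaster reasoned that the unpaired electron would delocalise into the conjugated ring. It expected the lone pair of the triazole nitrogen to offer some extra stabilisation. It also thought that the electron-poor ring and the inductive pull of that nitrogen would offset part of this. The forecaster judged C8-H8 to be somewhat weaker than H8-O6.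

Could the charge distribution help at the transition state? The forecaster reasoned that the oxyl radical would be electrophilic and that the substrate's ring and triazole would both withdraw electrons. Polar help should therefore be limited. To the forecaster, this bond would then be less reactive than its strength alone suggested.

What would the contact between the partners do to the barrier? The forecaster pictured a nearly straight line through C8, H8 and O6 in the transition state. It reasoned that contacts between the partners would be partly lost in that geometry, and that this would raise the barrier. From these points the forecaster inferred a single value for the barrier.

What should the transition state look like? The forecaster pictured it as close to symmetric, with the breaking bond clearly stretched. It expected the forming bond to be a little shorter, because oxygen is the smaller atom.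

What is the barrier? Gas-phase electronic energy is meant, measured from the partners' complex. The source of both energies and geometries is a neural network potential named OrbMol v2. The potential was built to copy ωB97M-V with def2-TZVPD. Electronic energies were corrected by a small network taught on like steps at the potential's target DFT level. The calculation finds a 27.2 kcal/mol barrier. The blind guess of 13.0 kcal/mol for the barrier turned out 14.2 kcal/mol too low. One conformer and arrangement of the partners was followed, and a lower one may exist.

What does the whole step cost in energy? The step comes with a 10.3 kcal/mol reaction energy from start to end of the path, with the products still together as one complex. At this level, and from complex to complex, the step is uphill, so the guess that C8-H8 is weaker than H8-O6 was not borne out.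

How does the oxyl's own bond respond? The optimised structures give N1-O6 of length 1.25 Å at the start of the path, N1-O6 at 1.32 Å at the transition state and N1-O6 at 1.37 Å at the path's end.

How long is the breaking bond at the transition state? The computed geometries set C8-H8 at 1.09 Å at the start of the path beside C8-H8 measuring 1.36 Å in the transition structure. The guess of 1.29 Å for C8-H8 proved 0.07 Å too short.

And the forming bond? Here the optimised structures have H8-O6 measuring 0.97 Å at the path's product end and H8-O6 at 1.19 Å at the saddle point. The forecast of 1.22 Å for H8-O6 ended up 0.03 Å too long. Zero-point energy is left out of the electronic energies, while a hydrogen moves in this step.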